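Which bonds change in the step `CC(N)(C[CH:6](C)C)[CH:5]=[O:4]>>CC1(N)C[C:6](C)(C)[CH:5]1[OH:4]`, and what barrier does it carry?

The reactant `C[CH:6](C)CC(C)(N)[CH:5]=[O:4]` is an open-chain amino aldehyde. Its carbonyl carbon C5 bears a hydrogen, is double-bonded to O4 and is attached to a quaternary carbon, which also carries a methyl group, an amino group and a methylene group. That methylene group leads on to C6, a tertiary carbon with two methyl groups and the hydrogen H6. Two carbon atoms therefore stand between C5 and C6 in the chain. A single neutral molecule stands on each side of the arrow. Its class: steps of two public data sets, computed anew, in which bonds between the same elements form, break and change their order in the same pattern.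

The hydrogen H6 is taken from C6 and ends up on O4: C6-H6 breaks and O4-H6 forms. In the same step C6-C5 forms, and C5-O4 drops to a single bond. Two bonds form and one breaks. At the saddle point the reacting atoms C5, O4, H6 and C6 form a ring of four atoms. The amino group, the methyl group on the quaternary carbon and the two methyl groups on C6 stay attached as drawn, and none of their bonds is among those that change.

The product `C[C:6]1(C)CC(C)(N)[CH:5]1[OH:4]` holds a new four-membered carbocycle, made up of C5, C6, the methylene carbon and the quaternary carbon. In it C5 bears a hydroxyl group, made of O4 and the former H6, and C6 has lost its hydrogen.

The geometries come from B3LYP-D3(BJ)/def2-SVP; the barriers, electronic energies in the gas phase, count from the minimum at the reactant end of the path. 82.2 kcal/mol at M06-2X/def2-TZVP, 82.1 kcal/mol at ωB97M-V/def2-TZVP: this step's barrier moves by -0.1 kcal/mol between the two. Its class, 95 steps computed alike, has a median of -0.4 kcal/mol for that change, with eight of ten from -1.8 kcal/mol to +0.6 kcal/mol: this step lies inside that span. Between M06-2X/def2-TZVP and ωB97M-V/def2-TZVP the class's median move is small, -0.4 kcal/mol: on a next step of this class computed alike it is the allowance that counts: 1.4 kcal/mol around the barrier at M06-2X/def2-TZVP with the median added, as in eight of ten or more of these steps. This step's own sum, 81.8 kcal/mol, misses its barrier at ωB97M-V/def2-TZVP by 0.3 kcal/mol: within the allowance; with nothing added the two barriers lie 0.1 kcal/mol apart; this step is itself among the 95 steps counted.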